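The question is which bonds change in `C[C:8]1=[C:5](C2CCC2)[CH2:9]O[CH2:3]1>>C[c:8]1[c:5](C2CCC2)[cH:9]o[cH:3]1.[H][H]`, and what margin to keep on a further step of its class.

The step drawn here, read from left to right, is a loss of dihydrogen from a five-membered ring (a 1,4-elimination across the ring).

H9-H3 is the one new bond, and H9-C9 and C3-H3 are the two bonds that break. H9 and H3 end up in the dihydrogen molecule, `[H][H]`, which is one of the two products. The reactant, `C[C:8]1=[C:5](C2CCC2)[CH2:9]O[CH2:3]1`, is a dihydrofuran whose ring runs through C3, the oxygen, C9, C5 and C8. C9 and C3 are the two ring carbons bonded to the oxygen, and each carries two hydrogens as drawn: H9 is one of the pair on C9, and H3 is one of the pair on C3. The two hydrogens that leave therefore stand on different carbons, with the ring oxygen between them. C5 and C8 are the carbons of the ring double bond; C5 bears a cyclobutyl group and C8 a methyl group. C9 is bonded to C5, and C3 to C8. The other product, `C[c:8]1[cH:3]o[cH:9][c:5]1C1CCC1`, is a furan, and C9 and C3 each carry one hydrogen there. In its drawing, C9-C5 rises to a double bond, C8-C3 rises to a double bond, and C5-C8 drops to a single bond.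

By reaction energy is meant the difference between the separate, relaxed molecules of the two sides; the comparison is of electronic energies in the gas phase; both levels are run on one set of geometries, from B3LYP-D3(BJ)/def2-SVP. From B3LYP/def2-SVP to B3LYP-D3(BJ)/def2-SVP this step's reaction energy goes from 12.6 kcal/mol to 14.0 kcal/mol: the reaction energy shifts by +1.4 kcal/mol. Among the 210 steps counted for this class, the median shift is +1.7 kcal/mol and eight of ten fall between +1.4 kcal/mol and +2.1 kcal/mol; among those counted, this step lies at the lower end of that span. For a further step in this class, its reaction energy at B3LYP/def2-SVP plus 1.7 kcal/mol stands for the one at B3LYP-D3(BJ)/def2-SVP, allowing 0.4 kcal/mol, that span's farthest reach from its median; that margin is on the change of level alone. For this step the rule yields 12.6 kcal/mol plus 1.7 kcal/mol, that is 14.3 kcal/mol; at B3LYP-D3(BJ)/def2-SVP the calculation gives 14.0 kcal/mol, 0.3 kcal/mol away, inside the margin.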